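In `O=[C:4](O)[NH:8][CH2:7][CH:6]=O>>O=[C:4](O)[CH2:7][NH:8][CH:6]=O`, the left-hand structure has the nitrogen N8 bonded to the carboxyl carbon C4 and to the methylene carbon C7, and C7 bonded to the formyl carbon C6. On the right-hand side, C4 sits on C7 and C6 sits on N8. Four bonds change: C7-C4 and N8-C6 form, while C7-C6 and N8-C4 break. The reacting atoms form a ring of four atoms at the transition state.

The forecaster pictured C4 and C6 exchanging places through one four-center arrangement. It reasoned that two strong bonds would be partly broken before the two new ones were much formed, and it expected the exchange to be very costly. The forecaster thought that the nitrogen lone pair and the two carbonyl groups should give some help, but it reasoned that the four-center core would keep the cost very high. The forecaster mistakenly reasoned that N8-C4 would be the weakest of the four bonds, though in the reactant this amide-like bond is stronger than C7-C6. It expected C4 to detach from N8 first, with the new bond to C7 trailing. The forecaster thought that reactant and product should be of comparable stability, and it inferred a transition state near the middle of the path. It expected one saddle and no intermediate, and it concluded that the path would run in one stage.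

For the path, energies are given in electronic energy at B3LYP-D3(BJ)/def2-SVP in the gas phase, unless something else is named, and a barrier is counted from the minimum at the reactant end of the path. Bond orders are Wiberg bond orders in the IAO basis. The atoms to watch are N8 and C6, and at 25% of the stretch of the path in which the bonds change the electronic energy at B3LYP-D3(BJ)/def2-SVP in the gas phase is 43.4 kcal/mol above the minimum at the reactant end of the path, with C7-C4 at 2.55 Å (bond order 0.01), N8-C6 at 1.53 Å (0.73), C7-C6 at 1.67 Å (0.84), N8-C4 at 1.49 Å (0.85).

Do the four bonds change together or one after the other? Along the path C7-C4 lags behind N8-C6. For the two bonds at N8, N8-C6 reaches half of its change at 19% of the stretch of the path in which the bonds change, and N8-C4 reaches half of its change at 80% of that stretch. For the two bonds at C7, C7-C6 reaches half of its change at 43% of that stretch, and C7-C4 reaches half of its change at 76% of that stretch. The forecast that the old bonds would be partly broken before the new ones were much formed does not hold for N8-C6, which runs ahead of both old bonds. The blind forecast that N8-C4 would change before C7-C4 along the path stays open: the calculation does not settle it. The forecast that the path would run in one stage does not hold: the path runs in two stages through a single transition state, with no minimum between them.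

Where on this stretch does the transition state lie? The transition state comes at 73% of the stretch of the path in which the bonds change. As to its character, the blind forecast that the transition state would be central holds: judged by how far the bond changes have come at the transition state, 58% on average (under 40% early, over 60% late), the transition state is central; the per cent of the stretch says where it lies on the way, which is another measure.

The climb to the transition state comes out as an 82.6 kcal/mol barrier in electronic energy above the minimum at the reactant end of the path at ωB97M-V/def2-TZVP//B3LYP-D3(BJ)/def2-SVP in the gas phase. Beside it stands an 82.7 kcal/mol barrier in electronic energy above the minimum at the reactant end of the path at B3LYP-D3(BJ)/def2-SVP in the gas phase. On the height, the blind forecast of 62.0 kcal/mol for the barrier in electronic energy above the minimum at the reactant end of the path at B3LYP-D3(BJ)/def2-SVP in the gas phase was 20.7 kcal/mol too low.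

The pair to watch now is C7 and C4, the atoms of the new carbon-carbon bond, and at 99% of the stretch of the path in which the bonds change the electronic energy at B3LYP-D3(BJ)/def2-SVP in the gas phase is 30.0 kcal/mol above the minimum at the reactant end of the path, with C7-C4 at 1.53 Å (bond order 0.93), N8-C6 at 1.37 Å (1.16), C7-C6 at 2.48 Å (0.01), N8-C4 at 1.98 Å (0.12). At 99% of that stretch the path is not yet at its end: the energy there lies 42.1 kcal/mol above the minimum at the product end of the path. The calculation gives a reaction energy in electronic energy between the minima at the two ends of the path at B3LYP-D3(BJ)/def2-SVP in the gas phase that comes to -12.1 kcal/mol. At this level, the product minimum lies further below the reactant minimum than the forecast of comparable stability suggested.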